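`C/[N:9]=[N+:6](\C)[N-:8]C(=O)C(F)(F)F.C[CH:4]=[CH2:3]>>C[N:9]1[N:6](C)[N:8](C(=O)C(F)(F)F)[C@@H:4](C)[CH2:3]1`

`COC(=O)[N-:8]/[N+:6](C)=[N:9]/C.C[CH:4]=[CH2:3]>>COC(=O)[N:8]1[N:6](C)[N:9](C)[CH2:3][C@@H:4]1C`

The pair shown is made of two reactions of a single class: each time, from left to right as drawn, a 1,3-dipolar cycloaddition of an azimine to an alkene.

One group is all that separates the two drawings: the group on N8 is trifluoroacetyl in the trifluoroacetyl member and methoxycarbonyl in the methoxycarbonyl member. On the left-hand side of each reaction stand two separate molecules. One is the azimine, an open chain of three nitrogens, N9, N6 and N8, with a methyl group on N9 and another on N6, a double bond N9-N6, a formal plus charge on N6 and a formal minus charge on N8. The other is the alkene, with its double bond C3-C4, C3 a methylene end and C4 bearing a methyl group. On the right-hand side of each stands one uncharged molecule, a five-membered ring of N9, N6, N8, C4 and C3. The ring has two bonds that the left-hand side lacks: N9-C3 and N8-C4 form. No link between two atoms is gone; N9-N6 drops to a single bond, and C3-C4 drops to a single bond. The changed group stands directly on N8, an atom whose bonds change, on both sides: on the end nitrogen of the open chain at the left, and on the ring nitrogen bonded to C4 at the right.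

A difference of 1.0 kcal/mol or less is too close to call; above that, the lower reaction energy is the more negative or less positive one; the structures of reactants and products were optimised once, at B3LYP-D3(BJ)/def2-SVP, and both levels use them; both reaction energies are defined alike: the difference between the separate, relaxed molecules of the two sides, with the left-hand side subtracted; neither the kind of energy nor the medium changes: each number is an electronic reaction energy in the gas phase.

At B3LYP-D3(BJ)/def2-SVP the reaction energy of the trifluoroacetyl member is -49.9 kcal/mol and that of the methoxycarbonyl member -41.7 kcal/mol: a difference of 8.2 kcal/mol, and the trifluoroacetyl member lies lower.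

The trifluoroacetyl member has a reaction energy of -39.1 kcal/mol at B3LYP-D3(BJ)/def2-TZVP, the methoxycarbonyl member one of -33.0 kcal/mol; the trifluoroacetyl member's reaction energy is the lower of the two, by 6.1 kcal/mol.

The difference, the methoxycarbonyl member's reaction energy less the trifluoroacetyl member's, is itself a reaction energy: that of a formal exchange, the methoxycarbonyl member's reaction run forwards and the trifluoroacetyl member's run backwards.

Putting B3LYP-D3(BJ)/def2-TZVP in place of B3LYP-D3(BJ)/def2-SVP shifts the trifluoroacetyl member's reaction energy by +10.8 kcal/mol and the methoxycarbonyl member's by +8.7 kcal/mol; with its sign, the difference is +8.2 kcal/mol before and +6.1 kcal/mol after the change, 2.1 kcal/mol apart.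

In this class, where 300 pairs of 222 reactions are counted, one reaction energy shifts by 10.1 kcal/mol and a pair's difference by 0.6 kcal/mol (median sizes); in eight pairs out of ten the difference changes by 1.4 kcal/mol at most; for the 235 pairs that can be ranked at B3LYP-D3(BJ)/def2-SVP, the ranking at B3LYP-D3(BJ)/def2-TZVP is the same in 212, reversed in 1 and too close to call in 22; this pair was itself counted for the class.

For a pair of the class that was not counted, the difference at B3LYP-D3(BJ)/def2-TZVP can be put equal to the one at B3LYP-D3(BJ)/def2-SVP, a rule that is off by 1.4 kcal/mol or less eight times out of ten; of the 235 ranked pairs the ranking survives in 212; one reaction energy alone shifts by 10.1 kcal/mol in the median, at least double the 0.6 kcal/mol of a difference; whether either level is right in itself, these counts do not say.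

This pair: a change of 2.1 kcal/mol in the difference, outside the 1.4 kcal/mol that covers eight pairs in ten; the ranking is the same both times: the trifluoroacetyl member lies lower at B3LYP-D3(BJ)/def2-SVP and at B3LYP-D3(BJ)/def2-TZVP.

How often such an estimate holds was counted on some computed cases of the class; for further cases it may hold less often.

With the geometries unchanged, a better level, ωB97M-V/def2-TZVP, gives reaction energies of -50.6 kcal/mol for the trifluoroacetyl member and -44.0 kcal/mol for the methoxycarbonyl member.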